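Bonds to make and break in `CC(C)C[C:8](/[CH:2]=[N:6]/C)=[N+:4]=[N-:7]>>CC(C)C[c:8]1[cH:2][n:6](C)[n:7][n:4]1`: N6-N7 forms, and none breaks. As drawn, from left to right, this step is a ring closure of an alpha-diazoimine to a 1,2,3-triazole. The left side is one open-chain molecule built from two neighbouring units. One is the diazo unit, a chain of three atoms that runs from C8 through N4 to N7. Formal charges sit on this chain: plus on N4, minus on N7. The other unit is the imine, a double bond from C2 to N6. Beyond those bonds, C8 bears an isobutyl group, C2 a hydrogen and N6 a methyl group. N7, at the open end of the diazo chain, bears nothing else. The right side is one molecule as well, a five-membered ring of two carbons and three nitrogens, and it has no formal charges. N6-N7 is the bond that closes this ring, joining the end of the diazo chain to the imine nitrogen. With the ring written in one of its alternating forms, N6-C2 and C8-N4 drop to single bonds, and C2-C8, a single bond on the left, gains double-bond character. The new ring puts N7 between N4 and N6. In this class one molecule becomes another; energies, geometries and harmonic frequencies alike come from B3LYP-D3(BJ)/def2-SVP, gas phase; each reaction energy is the difference between the reactant and the product, each at its lowest located minimum: what the product side has, less what the reactant side has; 298.15 K, every species an ideal gas at 1 atm. This step's reaction energy: -22.0 kcal/mol in electronic energy, -19.6 kcal/mol in free energy; the correction is +2.4 kcal/mol. The entropy term alone comes to +1.1 kcal/mol: as many molecules leave as entered, and what changes is mostly vibration; zero-point energy and thermal enthalpy make up the other +1.3 kcal/mol of the correction. Across all classes, over 14,077 computed steps in which one molecule becomes another (none larger than 26 non-hydrogen atoms), around a median of 0.0 kcal/mol, four in five of the corrections lie from -1.7 kcal/mol to +2.8 kcal/mol; without a class to go by, the estimate is the electronic reaction energy itself, give or take 2.8 kcal/mol. Within the class, over 92 counted steps, the correction has its median at +3.1 kcal/mol; +2.3 kcal/mol to +3.7 kcal/mol holds four of five; this step lies inside that range. With the class known, add 3.1 kcal/mol to a further step's electronic reaction energy to get the one in free energy, with a margin of 0.8 kcal/mol, that range's farthest reach from its median; such a margin covers the correction alone and says nothing of how accurate either reaction energy is. Here the rule by the count of molecules leaves -22.0 kcal/mol as it stands, and the calculation gives -19.6 kcal/mol: a gap of 2.4 kcal/mol, inside that rule's margin of 2.8 kcal/mol. The class's rule, worked likewise: -22.0 kcal/mol plus 3.1 kcal/mol gives -18.9 kcal/mol, 0.7 kcal/mol from the computed -19.6 kcal/mol, inside the class's margin of 0.8 kcal/mol; the nearer estimate is the class's.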